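Reading the drawing first: in `COC(=O)[C:2]1=[CH:1][CH:9]=[C:6](C)[CH2:11][CH2:4]1.[CH:8]#[CH:3]>>COC(=O)[c:2]1[cH:1][cH:9][c:6](C)[cH:11][cH:4]1.[CH2:8]=[CH2:3]`, the ester group sits on C2, next to C4, and the methyl group sits on C6, next to C11. Partner A is `COC(=O)[C:2]1=[CH:1][CH:9]=[C:6](C)[CH2:11][CH2:4]1`, which bears C1, C2, C4, C6, H11, C9, H4 and C11, and partner B is `[CH:8]#[CH:3]`, which bears C3 and C8. C4 and C11 are bonded to each other, and each is drawn with two hydrogens. H11 goes from C11 to C8, and H4 goes from C4 to C3. So two bonds form, H11-C8 and H4-C3, and two break, H11-C11 and C4-H4. Partner A ends as a benzene ring, and C8-C3 drops to a double bond.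

As drawn, from left to right, this step is a transfer of two hydrogens from a cyclohexadiene to an alkyne, drawn as one step.

Open questions for later me: how long are the four bonds at the saddle point, how far has each one come, and do the two hydrogens travel as a pair?

The saddle point has lengths of 1.51 Å for H11-C8 and 1.50 Å for H4-C3 and 1.26 Å for H11-C11 and 1.25 Å for C4-H4 at the transition state. For scale, the starting bonds are an H11-C11 distance of 1.11 Å at the reactant end of the path and a C4-H4 distance of 1.10 Å. The finished bonds reach an H11-C8 distance of 1.09 Å at the product end of the path and an H4-C3 distance of 1.09 Å.

Now the progress of each bond. By bond order is meant the Wiberg bond order in the IAO basis, at B3LYP-D3(BJ)/def2-SVP. The bond order of H11-C8 at the transition state, 0.32, and that of H4-C3, 0.32, are about the same, and the bond order of H11-C11 at the transition state, 0.60, and that of C4-H4, 0.60, are about the same. Between the two carbons of partner B, the saddle point has a C8-C3 bond order of 2.48 at the transition state. On average the four forming and breaking bonds stand at 34% of their change in bond order, and H11-C8, H4-C3, H11-C11 and C4-H4 are about equally far along at the transition state. Along the path H11-C8 and H4-C3 change together, and along the path H11-C11 and C4-H4 change together. Along the path the bonds change in one stage.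

Where does this saddle point lie between the two ends? The transition state is early.

How high is it? Convention for all the energies here: unless the sentence names something else, read every energy as free energy (low modes after Grimme, 1 M) at ωB97X-D/def2-TZVP on geometries from B3LYP-D3(BJ)/def2-SVP in the gas phase and every barrier as measured from the separated molecules. For the climb, the calculation gives a 36.2 kcal/mol barrier at ωB97X-D/def2-TZVP//B3LYP-D3(BJ)/def2-SVP in the gas phase, in free energy (low modes after Grimme, 1 M), above the separated molecules.

What does it cost to bend each partner into shape? The electronic distortion energy of partner B at B3LYP-D3(BJ)/def2-SVP in the gas phase, 13.8 kcal/mol, is smaller than that of partner A, 24.1 kcal/mol. Against that cost stands an electronic interaction energy of -15.6 kcal/mol between the two distorted partners at the transition state at B3LYP-D3(BJ)/def2-SVP in the gas phase.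

Which frontier orbital pairing sits closer? The gap from the HOMO of partner A to the LUMO of partner B at B3LYP-D3(BJ)/def2-SVP, 7.0 eV, is larger than the gap from the HOMO of partner B to the LUMO of partner A at B3LYP-D3(BJ)/def2-SVP, 6.3 eV.

Where does the step end? The two product molecules lie at a -49.2 kcal/mol reaction energy at ωB97X-D/def2-TZVP//B3LYP-D3(BJ)/def2-SVP in the gas phase, in free energy (low modes after Grimme, 1 M), between the separate, relaxed molecules of the two sides.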